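Let us start with what the forecaster could see on the board: the two structures, the list of bonds that change, the level and the medium, and the question put to it. It could see no number of the calculation, no energy and no distance. We draw the step in full: `CC(C)/[CH:7]=[S+:1]/[O-:9].C/[CH:8]=[CH:3]\C=O>>CC(C)[C@H:7]1[S:1][O:9][C@@H:8](C)[C@H:3]1C=O`.

The step drawn here, read from left to right, is a 1,3-dipolar cycloaddition of a sulfine (a thiocarbonyl oxide) to an alkene.

Partner A is `CC(C)/[CH:7]=[S+:1]/[O-:9]`, which bears S1, C7 and O9, and partner B is `C/[CH:8]=[CH:3]\C=O`, which bears C3 and C8.

Let us read the drawing slowly, as anyone at this board can. C7 carries an isopropyl group, C8 carries a methyl group and C3 carries the aldehyde group. Partner A has a formal positive charge on S1 and a formal negative charge on O9. Two bonds form, C7-C3 and O9-C8, and the product holds a ring of five atoms: S1, O9, C8, C3 and C7. C3-C8 drops to a single bond, and so does C7-S1.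

Now we retrace the forecaster's thinking. The forecaster reasoned that C8 would be the most electrophilic site of partner B, since conjugation with the aldehyde should activate it. It reasoned that the formally negative O9 would be the nucleophilic end of partner A. One would then expect O9-C8 to be the shorter of the two new contacts at the transition state. C7-C3 should stay the longer contact because the isopropyl group should shield C7 and C3 should be the less electrophilic carbon.

For the barrier, a reactive dipole meeting an activated alkene should ease the climb. The forecaster argued that substituents on both reacting carbons would make the climb harder, and that tying two partners into one ring would add a further cost. The forecaster judged the height from that balance. The forecaster concluded that the transition state would lie central between reactant and product.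

Now we turn to the calculation. Barriers are counted from the complex of the two partners; unless something else is named they are given in free energy (harmonic, 1 M), in the gas phase, at PBE0-D3(BJ)/def2-TZVP//B3LYP-D3(BJ)/def2-SVP. We take the shape of the path before its height. The path runs in one stage.

What does it cost to bring the partners into the geometry of the saddle point? The electronic distortion energy of partner A at B3LYP-D3(BJ)/def2-SVP in the gas phase, 14.0 kcal/mol, is larger than that of partner B, 10.1 kcal/mol. The two partners, once distorted, meet with an electronic interaction energy of -21.0 kcal/mol between the two distorted partners at the transition state at B3LYP-D3(BJ)/def2-SVP in the gas phase. Counted from the separated molecules, the calculation shows a 3.2 kcal/mol barrier in electronic energy above the separated molecules at B3LYP-D3(BJ)/def2-SVP in the gas phase. The height that our question concerns, counted from the complex, comes out as a 21.0 kcal/mol barrier in free energy (harmonic, 1 M) above the complex of the two partners at PBE0-D3(BJ)/def2-TZVP//B3LYP-D3(BJ)/def2-SVP in the gas phase. The blind forecast of 22.0 kcal/mol for the barrier in free energy (harmonic, 1 M) above the complex of the two partners at PBE0-D3(BJ)/def2-TZVP//B3LYP-D3(BJ)/def2-SVP in the gas phase lies 1.0 kcal/mol over the calculated value and counts as a hit. The step as a whole carries a reaction energy of -17.2 kcal/mol in free energy (harmonic, 1 M) between the minima at the two ends of the path at PBE0-D3(BJ)/def2-TZVP//B3LYP-D3(BJ)/def2-SVP in the gas phase.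

Let us go back to the saddle point and put a ruler on the two new contacts. The optimised structure has a C7-C3 distance of 2.36 Å at the transition state. The forecast of 2.45 Å for C7-C3 is 0.09 Å longer than the calculated value and counts as a hit. Across the ring, the same structure shows an O9-C8 distance of 1.96 Å. The forecast of 2.05 Å for O9-C8 is 0.09 Å longer than the calculated value and counts as a hit. For scale, the path finishes with a C7-C3 distance of 1.55 Å at the product end of the path and an O9-C8 distance of 1.42 Å.

Distances give us one measure, and we now want a second one for the same saddle point, so that we can ask where it sits between the two ends of the path. By bond order is meant the Wiberg bond order in the IAO basis, by charge the IAO charge, at B3LYP-D3(BJ)/def2-SVP. The bond order of C7-C3 at the transition state, 0.31, is smaller than that of O9-C8, 0.43. The three bonds already present in the partners carry a bond order of 1.34 for C7-S1 at the transition state, a bond order of 1.37 for C3-C8 and a bond order of 1.09 for S1-O9. On the way to the product, C7-C3 has covered 31% of the way to its product bond order, and O9-C8 has covered 44% of the way to its product bond order. The two forming bonds have made 38% of their change in bond order on average, and the calculation assigns a synchronicity of 0.82 at the transition state. The blind forecast that the transition state would be central does not hold: the transition state is early.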